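`C[C:6]#[N+:3][C-:2](c1cccc(C#N)c1)[CH:1]=[CH2:7]`

Read the groups off the drawing: a methyl group sits on C6, and C2 carries a phenyl ring with a cyano group meta to the point of attachment: `C[C:6]#[N+:3][C-:2](c1cccc(C#N)c1)[CH:1]=[CH2:7]>>C[C:6]1=[N:3][C:2](c2cccc(C#N)c2)=[CH:1][CH2:7]1`.

The step drawn here, read from left to right, is a 1,5-electrocyclisation of a C-vinyl nitrile ylide.

What is the molecule on the left, then? It is an open chain: C6 is triply bonded to N3, N3 singly bonded to C2, C2 singly bonded to C1, and C1 doubly bonded to the terminal carbon C7. C1 bears one hydrogen and C7 bears two. The drawing puts a formal plus charge on N3 and a formal minus charge on C2.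

What stands on the right? You see a neutral five-membered ring holding one nitrogen atom.

Which bond is new? It is C6-C7, which joins the two ends of the chain and closes the ring. Which bond is gone? You will find none lost outright; the other changes are changes of drawn bond order. C6-N3 drops from a triple to a double bond, C1-C7 drops to a single bond, and C2-C1 rises to a double bond. Where does that leave C7? It is now a ring methylene carbon, bonded to C1 and C6.

The energies are electronic, in the gas phase; one set of geometries, optimised at B3LYP-D3(BJ)/def2-SVP, serves both levels; each reaction energy is taken between the reactant and the product, each at its lowest located minimum.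

The reaction energy of this step is -43.0 kcal/mol at B3LYP-D3(BJ)/def2-SVP, -41.9 kcal/mol at B3LYP-D3(BJ)/def2-TZVP; the shift is +1.1 kcal/mol.

Within the class, over 99 counted steps, the same change of level shifts the reaction energy by +1.2 kcal/mol in the median, by +0.6 kcal/mol to +1.9 kcal/mol in eight of ten; this step, one of those counted, lies inside that span.

Given a further step of the class, the reaction energy at B3LYP-D3(BJ)/def2-TZVP is estimated as the one at B3LYP-D3(BJ)/def2-SVP plus 1.2 kcal/mol, with a margin of 0.7 kcal/mol (how far that span reaches from its median); the margin is on the shift between the two levels alone, not on how accurate either level is.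

For this step the rule yields -43.0 kcal/mol plus 1.2 kcal/mol, that is -41.8 kcal/mol; the value computed at B3LYP-D3(BJ)/def2-TZVP is -41.9 kcal/mol, 0.1 kcal/mol away, inside the margin. This step's reaction energy is better taken from ωB97M-V/def2-TZVP, which on the same geometries gives -52.5 kcal/mol.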